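Which bonds are made and broken in the step `CC(C)/[CH:1]=[S+:9]/[O-:3].C[C:5](C1CC1)=[CH2:7]>>CC(C)[C@H:1]1[S:9][O:3][CH2:7][C@@:5]1(C)C1CC1`, and what barrier does the calculation give for it? Two bonds form, C1-C5 and O3-C7. C1-S9 drops to a single bond, and C5-C7 drops to a single bond. S9-O3 is drawn as a single bond on both sides of the arrow. As drawn, from left to right, this step is a 1,3-dipolar cycloaddition of a sulfine (a thiocarbonyl oxide) to an alkene. In the sulfine, S9 carries the formal positive charge and O3 the formal negative charge; S9 is doubly bonded to C1 and singly bonded to O3. C1 bears one hydrogen and an isopropyl group. The sulfine thus presents C1 and O3 as its two ends, with S9 between them. The alkene has both its substituents on one carbon: C5 bears a methyl group and a cyclopropyl group, while C7 is a methylene end with two hydrogens. The three-membered ring of the cyclopropyl group appears unchanged in the product. As drawn, C1 pairs with the substituted carbon C5, and O3 pairs with the methylene end C7. New in the product is a saturated five-membered ring of C1, S9, O3, C7 and C5, and the formal charges are gone. S9 now has two single bonds, C1 holds its hydrogen and isopropyl group beside S9 and C5, C5 is a quaternary carbon with its methyl and cyclopropyl groups, and C7 bears O3. C1 and C5 are drawn as stereocentres. The transition state is exo, and at that saddle point the reacting atoms form a ring of five atoms. Counted from the separated molecules: electronic energies, gas phase, geometries from B3LYP-D3(BJ)/def2-SVP throughout. This step's barrier reads 22.8 kcal/mol at M06-2X/def2-TZVP and 23.3 kcal/mol at ωB97M-V/def2-TZVP, a move by +0.5 kcal/mol. For that change the class's median is +0.3 kcal/mol over 435 steps computed alike; eight of ten lie between -0.3 kcal/mol and +0.8 kcal/mol; this step lies inside that span. A small median move, +0.3 kcal/mol: what counts on a next step of this class computed alike is the allowance, 0.6 kcal/mol around the barrier at M06-2X/def2-TZVP with the median added: it held in eight of ten or more of these steps. This step's own sum, 23.1 kcal/mol, misses its barrier at ωB97M-V/def2-TZVP by 0.2 kcal/mol: within the allowance; with nothing added the two barriers lie 0.5 kcal/mol apart; this step is itself among the 435 steps counted.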